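`C=C[C:7]#[N+:5][O-:9].O=C1C=CC(=O)[CH:1]=[C:3]1Cl`

The bonds to settle are C7-C3, O9-C1, C7-N5 and C3-C1, all of them in this reaction: `C=C[C:7]#[N+:5][O-:9].O=C1C=CC(=O)[CH:1]=[C:3]1Cl>>C=C[C:7]1=[N:5][O:9][C@H:1]2C(=O)C=CC(=O)[C@@:3]12Cl`. As drawn, from left to right, this step is a 1,3-dipolar cycloaddition of a nitrile oxide to an alkene.

What are the two molecules? The one on the left, `C=C[C:7]#[N+:5][O-:9]`, is the nitrile oxide. Its reacting chain runs from C7 through N5 to O9, with a triple bond between C7 and N5, a positive formal charge on N5 and a negative formal charge on O9. The other, `O=C1C=CC(=O)[C:3](Cl)=[CH:1]1`, is a chlorobenzoquinone: a six-membered carbon ring with two carbonyl groups and two carbon-carbon double bonds. The one of these two double bonds that reacts is C3-C1.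

Which bonds are new? Two bonds form. C7-C3 joins the carbon of the nitrile oxide to the ring carbon that carries chlorine. O9-C1 joins the oxygen to the ring carbon that carries hydrogen. As drawn, no bond breaks.

Which bonds stay but change their order? C7-N5 drops to a double bond, and C3-C1 drops to a single bond. The formal charges on N5 and O9 are gone in the product.

What stands at the reacting atoms? C7 carries a vinyl group, which passes through the step untouched. C3 carries the chlorine atom, and its other ring neighbour is a carbonyl carbon. C1 carries a hydrogen atom, and its other ring neighbour is the second carbonyl carbon. The two ends of the reacting double bond thus differ: one bears chlorine, the other hydrogen.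

What does the product look like? A new ring closes through C7, N5, O9, C1 and C3, and it shares the bond between C1 and C3 with the six-membered carbon ring. Both carbonyl groups and the second carbon-carbon double bond of the quinone remain as they were. C3 now has four single bonds, to chlorine, C7, C1 and a carbonyl carbon. C1 has four as well, to hydrogen, O9, C3 and the other carbonyl carbon. Both are drawn as stereocentres.

What shape do the reacting atoms take on the way? At the saddle point C7, N5, O9, C1 and C3 form a ring of five atoms.

How far along the path do C7-C3 and O9-C1 stand at that point, and where does this step stand among its like?

At B3LYP-D3(BJ)/def2-SVP in the gas phase: electronic energies, counted from the complex of the two partners; a bond's progress is the share made of its change in Wiberg bond order between the path's two ends. The barrier comes to 17.6 kcal/mol, the reaction energy to -19.7 kcal/mol. At the saddle point C7-C3 measures 2.13 Å (bond order 0.34) and O9-C1 measures 2.18 Å (bond order 0.28). There the two forming bonds have come 33% of their way on the mean; in its class, 1,461 steps computed alike, the median is 26% and eight of ten lie between 21% and 31%: this step lies over the upper end of that span. Cut in two at their median reaction energy, -34.6 kcal/mol, these steps part so: the more downhill half has its saddle points at a median of 24%, the other half at 29%: in this class the bonds have come less far at the saddle points of the more downhill steps; this step is of the less downhill half. Beside two other classes computed alike, from the most downhill on, each with its median reaction energy and the median of how far the bonds have come at its saddle points: this step's class, 1,461 steps: -34.6 kcal/mol, 26%; a transfer of two hydrogens from an amine borane to a carbonyl group, 97 steps: -15.3 kcal/mol, 38%; a [2+2] cycloreversion of a beta-lactam to an alkene and an isocyanate, 34 steps: +13.8 kcal/mol, 66%. Within 5 points of the median of this step's class: there lie eight of ten or more of its steps, and so much a next step of the class has to allow for; less far the more downhill that next step is. This step's reaction energy is better taken from ωB97M-V/def2-TZVP, which on the same geometries gives -29.3 kcal/mol. At ωB97M-V/def2-TZVP the median reaction energy for this step's class would be about -45 kcal/mol in place of -34.6 kcal/mol.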